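`C/[N:9]=[N+:1](\C)[N-:7]C(=O)C(F)(F)F.c1csc([C:8]#[CH:2])c1>>C[N:9]1[N:1](C)[N:7](C(=O)C(F)(F)F)[C:8](c2cccs2)=[CH:2]1`

`C/[N:9]=[N+:1](\C)[N-:7]C(=O)C(F)(F)F.COC[C:8]#[CH:2]>>COC[C:8]1=[CH:2][N:9](C)[N:1](C)[N:7]1C(=O)C(F)(F)F`

The pair shown is made of two reactions of a single class: from left to right as drawn, a 1,3-dipolar cycloaddition of an azimine to an alkyne each time.

Both members share the same azimine on the left-hand side: a chain of three nitrogen atoms, N9, N1 and N7, with a methyl group on N9, a methyl group on N1 and a trifluoroacetyl group on N7, formally positive at N1 and formally negative at N7. Its partner in both members is a terminal alkyne, in which C2 bears a hydrogen atom and is joined to C8 by a triple bond. The right-hand side of each reaction is a single uncharged molecule built around a five-membered ring of N9, N1, N7, C8 and C2. This molecule has two bonds that the left-hand side lacks: N9-C2 and N7-C8. N9-N1, drawn double on the left-hand side, drops to a single bond. C2-C8, a triple bond on the left-hand side, is a double bond in the ring. No bond between labelled atoms is gone outright.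

The one group that is changed is the substituent on C8. In the 2-thienyl member it is a 2-thienyl group, a five-membered ring of four carbon atoms and one sulfur atom, attached through the ring carbon beside sulfur. In the methoxymethyl member it is a methoxymethyl group, attached through its methylene carbon, with oxygen on that carbon and a methyl group on the oxygen. On the left-hand side this group sits directly on the alkyne carbon C8, an atom whose bonds change. On the right-hand side it sits on the same atom, now a ring carbon, next to N7, which bears the trifluoroacetyl group, and next to C2, which bears the hydrogen atom.

At neither level is a structure relaxed again: reactants and products stand as optimised at B3LYP-D3(BJ)/def2-SVP; what is compared throughout is the electronic reaction energy in the gas phase; two reaction energies within 1.0 kcal/mol of each other are too close to call; otherwise the more negative one is named as the lower; a reaction energy is, for both members, the difference between the separate, relaxed molecules of the two sides, left-hand side subtracted from right-hand side.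

At B3LYP-D3(BJ)/def2-SVP the reaction energy of the 2-thienyl member is -63.4 kcal/mol and that of the methoxymethyl member -66.7 kcal/mol; the methoxymethyl member's reaction energy is the lower of the two, by 3.3 kcal/mol.

At ωB97M-V/def2-TZVP the 2-thienyl member shows a reaction energy of -60.4 kcal/mol, the methoxymethyl member one of -63.3 kcal/mol: a difference of 2.9 kcal/mol, and the methoxymethyl member lies lower.

Subtracting the 2-thienyl member's reaction energy from the methoxymethyl member's gives the energy of a formal exchange: the methoxymethyl member's reaction forwards, the 2-thienyl member's backwards.

On going from B3LYP-D3(BJ)/def2-SVP to ωB97M-V/def2-TZVP the reaction energy of the 2-thienyl member shifts by +3.0 kcal/mol, the one of the methoxymethyl member by +3.4 kcal/mol: the difference goes from -3.3 kcal/mol to -2.9 kcal/mol, a change of 0.4 kcal/mol.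

Within the class (570 counted pairs from 377 reactions), 1.1 kcal/mol is the median size of a difference's change, 1.6 kcal/mol that of a reaction energy's shift; in eight pairs out of ten the change is 2.0 kcal/mol or less; 447 pairs can be ranked at B3LYP-D3(BJ)/def2-SVP, and at ωB97M-V/def2-TZVP the ranking is unchanged in 417, reversed in 1 and lost, as too close, in 29; this pair was itself counted.

If a further pair from the class is to be judged, the difference at ωB97M-V/def2-TZVP can be put equal to the one at B3LYP-D3(BJ)/def2-SVP, a rule that is off by 2.0 kcal/mol or less eight times out of ten; the lower member stays the lower in 417 of 447 pairs that can be ranked; for a single reaction energy the median shift is 1.6 kcal/mol, above the difference's 1.1 kcal/mol yet under two times that; the accuracy of either level is not what these counts test.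

This pair: a change of 0.4 kcal/mol in the difference, within the 2.0 kcal/mol that covers eight pairs in ten; and the methoxymethyl member keeps the lower reaction energy from B3LYP-D3(BJ)/def2-SVP to ωB97M-V/def2-TZVP.

How often such an estimate holds was counted on some computed cases of the class; for further cases it may hold less often.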